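`N#CC[N:4]=[N+:1]=[N-:2].COC(=O)C[C:5]#[CH:3]>>COC(=O)C[c:5]1[n:2][n:1][n:4](CC#N)[cH:3]1`

`Clc1ccccc1[N:4]=[N+:1]=[N-:2].COC(=O)C[C:5]#[CH:3]>>COC(=O)C[c:5]1[n:2][n:1][n:4](-c2ccccc2Cl)[cH:3]1`

Taken from left to right as drawn, each of the two reactions is a 1,3-dipolar cycloaddition of an azide to an alkyne.

One group separates these two drawings: the substituent on N4 of the azide is cyanomethyl in the cyanomethyl member and 2-chlorophenyl in the 2-chlorophenyl member. On the left of each reaction stand two separate molecules, that azide and a terminal alkyne, which has a hydrogen on C3 and a methylene carrying a methyl ester group on C5. The azide chain runs N4, N1, N2, with a formal plus charge on N1 and a formal minus charge on N2. On the right of each reaction stands one molecule with a new five-membered ring and no formal charges. Its ring runs C5, N2, N1, N4, C3 and back to C5. Two bonds are new in both members: N4-C3 forms and N2-C5 forms. No bond between the labelled atoms is gone. C3-C5 is a triple bond on the left and a ring bond on the right. The changed group sits directly on N4, an atom that takes a new bond: on the left at the end of the azide chain, on the right on a ring nitrogen flanked by N1 and C3. In the cyanomethyl member a methylene carbon is the attached atom, and the cyano group stands on that carbon. In the 2-chlorophenyl member a benzene ring carbon is the attached atom, and the chlorine stands on the ring carbon beside it.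

Lower means further towards the negative; at 1.0 kcal/mol or less apart, two reaction energies are too close to call; gas phase and electronic energy are common to the four reaction energies; the structures of reactants and products were optimised once, at B3LYP-D3(BJ)/def2-SVP, and both levels use them; both reaction energies are defined alike: the difference between the separate, relaxed molecules of the two sides, with the left-hand side subtracted.

The reaction energies at B3LYP-D3(BJ)/def2-SVP are -77.5 kcal/mol (the cyanomethyl member) and -74.6 kcal/mol (the 2-chlorophenyl member): the cyanomethyl member is lower in reaction energy by 2.9 kcal/mol.

At ωB97M-V/def2-TZVP, -76.7 kcal/mol is computed as the reaction energy of the cyanomethyl member, -76.2 kcal/mol as that of the 2-chlorophenyl member; neither is named as the lower, since 0.5 kcal/mol is too close to call.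

Run the 2-chlorophenyl member's reaction forwards and the cyanomethyl member's backwards, on paper: the energy of that exchange is the 2-chlorophenyl member's reaction energy less the cyanomethyl member's.

Putting ωB97M-V/def2-TZVP in place of B3LYP-D3(BJ)/def2-SVP shifts the cyanomethyl member's reaction energy by +0.8 kcal/mol and the 2-chlorophenyl member's by -1.6 kcal/mol; that takes the difference from +2.9 kcal/mol to +0.5 kcal/mol: a change of 2.4 kcal/mol.

The count for this class covers 697 pairs built from 504 reactions: a pair's difference changes by a median of 0.4 kcal/mol, against 0.6 kcal/mol for a reaction energy alone, both as sizes; in eight pairs out of ten the change is 0.8 kcal/mol or less; ranking is possible at B3LYP-D3(BJ)/def2-SVP for 438 pairs: at ωB97M-V/def2-TZVP the ranking comes out the same in 398, opposite in none, too close to call in 40; the pairs counted for the class include this pair.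

For one more pair from the class, carry the difference at B3LYP-D3(BJ)/def2-SVP over unchanged; eight times out of ten the difference at ωB97M-V/def2-TZVP lies within 0.8 kcal/mol of that; the lower member stays the lower in 398 of 438 pairs that can be ranked; a difference changes by 0.4 kcal/mol in the median, a reaction energy on its own shifts by 0.6 kcal/mol: more, though not twice as much; the 0.8 kcal/mol reflects how the differences scatter, not how accurate either level is.

This pair's own difference changes by 2.4 kcal/mol between the two settings, outside the rule's 0.8 kcal/mol; at B3LYP-D3(BJ)/def2-SVP the lower reaction energy belongs to the cyanomethyl member; at ωB97M-V/def2-TZVP the call is too close.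

How often such an estimate holds was counted on some computed cases of the class; for further cases it may hold less often.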